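Question: for the addition of `COC(=O)C(C#N)=[N+]=[N-]` to `C#CC#N`, how high is the barrier, and how does the figure depend on the kind of energy in which it is quoted?

Start from the structures as drawn. In `COC(=O)[C:8](C#N)=[N+:6]=[N-:1]` the diazo carbon C8 bears a methyl ester group and a cyano group, and it is joined through N6 to the terminal nitrogen N1. In `N#C[C:5]#[CH:3]` the alkyne carbon C5 bears a cyano group, while C3 bears only a hydrogen. The bond C8-C5 forms and the bond N1-C3 forms, so a ring closes, giving `COC(=O)[C@@:8]1(C#N)[N:6]=[N:1][CH:3]=[C:5]1C#N`. The reacting atoms form a ring of five atoms at the transition state, with the ester carbonyl group s-cis to the reacting C8-N6 double bond.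

The forecaster reasoned that the ester and cyano groups on the diazo carbon pull electron density out of the dipole. It reasoned that the cyano group on the alkyne leaves that partner electron-poor as well. The forecaster judged the two a poorly matched pair, and it expected the barrier to lie above that of a typical diazo ester adding to an activated alkyne. For the reaction energy, the forecaster expected a strong release from turning pi bonds into two sigma bonds. It thought that the lost conjugation of the ester and cyano groups with the ring would take some of this back.

A convention comes before any number: energies are given in electronic energy at ωB97M-V/def2-TZVP//B3LYP-D3(BJ)/def2-SVP in the gas phase, unless something else is named, and a barrier is counted from the separated molecules. For the saddle point the calculation gives a 21.9 kcal/mol barrier in electronic energy above the separated molecules at ωB97M-V/def2-TZVP//B3LYP-D3(BJ)/def2-SVP in the gas phase. On this height, the blind forecast of 14.0 kcal/mol for the barrier in electronic energy above the separated molecules at ωB97M-V/def2-TZVP//B3LYP-D3(BJ)/def2-SVP in the gas phase was 7.9 kcal/mol too low. Product and starting molecules are separated by a reaction energy of -38.9 kcal/mol in electronic energy between the separate, relaxed molecules of the two sides at ωB97M-V/def2-TZVP//B3LYP-D3(BJ)/def2-SVP in the gas phase. The blind forecast of -45.0 kcal/mol for the reaction energy in electronic energy between the separate, relaxed molecules of the two sides at ωB97M-V/def2-TZVP//B3LYP-D3(BJ)/def2-SVP in the gas phase was 6.1 kcal/mol too low.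

Now to the kinds of energy. Zero-point energy is the vibrational energy that a molecule keeps even in its lowest vibrational state. With it included, going from electronic energy to electronic energy with zero-point energy at B3LYP-D3(BJ)/def2-SVP in the gas phase moves the barrier, counted from the separated molecules, by 0.4 kcal/mol, which counts as about the same. One kind onward, going from electronic energy to enthalpy at B3LYP-D3(BJ)/def2-SVP in the gas phase moves the barrier, counted from the separated molecules, by 0.1 kcal/mol, which counts as about the same. The free energy is another matter: going from electronic energy to free energy (harmonic, 1 atm) at B3LYP-D3(BJ)/def2-SVP in the gas phase raises the barrier, counted from the separated molecules, by 11.4 kcal/mol. The saddle point then stands as a 33.2 kcal/mol barrier in free energy (harmonic, 1 atm) above the separated molecules at ωB97M-V/def2-TZVP//B3LYP-D3(BJ)/def2-SVP in the gas phase. Treating the low modes after Grimme leads to a 34.0 kcal/mol barrier in free energy (low modes after Grimme, 1 atm) above the separated molecules at ωB97M-V/def2-TZVP//B3LYP-D3(BJ)/def2-SVP in the gas phase. With the harmonic treatment and the other standard state, the answer is a 31.4 kcal/mol barrier in free energy (harmonic, 1 M) above the separated molecules at ωB97M-V/def2-TZVP//B3LYP-D3(BJ)/def2-SVP in the gas phase.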